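I start with what hangs on the carbons that matter, and here is the drawing: `Cl[C@H:6]1[CH2:3][C@H:2]2[CH:10]=[CH:5][C@@H:9]1[CH:7]=[CH:8]2>>Cl[CH:6]=[CH2:3].[cH:2]1[cH:10][cH:5][cH:9][cH:7][cH:8]1`. The left side is a bridged ring system of eight carbons. The two bridgehead carbons are C2 and C9, and each carries one hydrogen. Three bridges of two carbons run between them. Two of these bridges are alkenes, one made of C10 and C5, the other of C7 and C8. So each bridgehead has two alkene carbons next to it: C10 and C8 on C2, C5 and C7 on C9. The third bridge is saturated. Its C3 is a methylene bonded to C2, and its C6 is bonded to C9 and carries the chlorine, the one substituent in the molecule.

The right side has two molecules, chloroethene and a ring of six carbons. Trace the labels and the split is plain: C6 and C3 leave as chloroethene, and C2, C10, C5, C9, C7 and C8 make up the six-membered ring. That ring of six carbons already exists on the left, closed through the two alkene bridges and the two bridgeheads. So two bonds must break, C2-C3 and C9-C6, and no bond forms between atoms that were apart. C6-C3 rises to a double bond. The carbon-chlorine bond stays in place and no hydrogen moves. In the ring, C2-C10, C2-C8, C5-C9 and C9-C7 gain double-bond character, while C10-C5 and C7-C8, drawn as double bonds on the left, become bonds of the six-membered product. One molecule goes in, two come out, and no reagent appears on either side of the arrow. The practical question is how high the barrier to this split stands.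

Energies are electronic, at B3LYP-D3(BJ)/def2-SVP; the barrier is counted from the minimum at the reactant end of the path; each number in a solvent rests on single points at the gas-phase geometries and is set against the gas phase; 0.5 kcal/mol or less counts as about the same. The calculation finds a barrier of 30.7 kcal/mol in the gas phase for this step. In kcal/mol, acetonitrile moves the barrier 0.0 in the conductor-like model and up 0.4 in SMD, toluene 0.0 and up 0.5: none by more than 0.5, so all four count as about the same as in the gas phase. Charges are IAO charges. The labelled atoms are the carbons of the bridged ring system as drawn, C2, C3, C5, C6, C7, C8, C9 and C10, and the bonds that change at them are C2-C3 and C9-C6, which break, C6-C3, which rises to a double bond, and C2-C10, C2-C8, C5-C9, C9-C7, C10-C5 and C7-C8 in the ring of six carbons. Signs aside, the labelled atoms bear about as much charge at the transition state as at the reactant end of the path: within 0.10 e. In every 100 of the 8,461 steps computed alike whose labelled atoms bear about as much charge, signs aside, at the transition state, within 0.10 e, acetonitrile in the conductor-like model lowers the barrier in 54, raises it in 13 and leaves it about the same in 33: this step belongs to the 33 with about the same barrier; in SMD acetonitrile leaves this step's barrier about the same.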